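The 2-fluorophenyl member: `CC[C@@:4]1(c2ccccc2F)[CH2:1][C:6](=O)[O:9]1>>CC[C:4](c1ccccc1F)=[CH2:1].O=[C:6]=[O:9]`

The cyclopropyl member: `CC[C@@:4]1(C2CC2)[CH2:1][C:6](=O)[O:9]1>>CC[C:4](C1CC1)=[CH2:1].O=[C:6]=[O:9]`

The two reactions drawn here belong to one class: read from left to right, each is a loss of carbon dioxide from a beta-lactone ([2+2] cycloreversion to an alkene).

What stays the same in both reactions is the ring and the way it comes apart. Each reactant holds a ring of four atoms, three carbons and one oxygen. Around that ring the labelled atoms run C4, C1, C6, O9 and back to C4. C1 is a methylene carbon, C6 is the carbonyl carbon, and O9 is the ring oxygen, bonded to both C6 and C4. In both members C4 carries an ethyl group. Two bonds break, C1-C6 and C4-O9, and the ring opens into two fragments. C1-C4 rises to a double bond, and O9-C6 rises to a double bond. The one group that is changed stands on C4, an atom at which a bond breaks: the 2-fluorophenyl member has a fluorinated benzene ring there, with the fluorine on the carbon next to the point of attachment, and the cyclopropyl member has a ring of three carbons. One product in each reaction is carbon dioxide, built from C6, O9 and the carbonyl oxygen. The other is an alkene with C1 as its methylene end, and its C4 keeps the ethyl group and the changed group.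

The numbers compared are electronic energies in the gas phase; which barrier is the lower is said only for gaps over 1.0 kcal/mol; one set of geometries, from B3LYP-D3(BJ)/def2-SVP, serves both levels; the two barriers have the same kind of zero: the reactant at its lowest located minimum.

The barriers at M06-2X/def2-TZVP are 41.1 kcal/mol for the 2-fluorophenyl member and 35.7 kcal/mol for the cyclopropyl member: the cyclopropyl member has the lower barrier, by 5.4 kcal/mol.

The 2-fluorophenyl member's barrier stands at 40.7 kcal/mol and the cyclopropyl member's at 35.6 kcal/mol at ωB97M-V/def2-TZVP; between the two lies a gap of 5.1 kcal/mol, the cyclopropyl member being the lower.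

Set against M06-2X/def2-TZVP, ωB97M-V/def2-TZVP moves the 2-fluorophenyl member's barrier by -0.4 kcal/mol and the cyclopropyl member's by -0.1 kcal/mol; the gap between the two, counted as the cyclopropyl member's barrier less the 2-fluorophenyl member's, changes from -5.4 kcal/mol to -5.1 kcal/mol, by 0.3 kcal/mol.

Taking the counted pairs of the class together, 196 pairs of 106 reactions, 0.6 kcal/mol is the median size of a barrier's move and 0.3 kcal/mol that of a gap's; eight of ten gaps move by 0.5 kcal/mol or less; 145 of the pairs have a gap that is called at M06-2X/def2-TZVP: at ωB97M-V/def2-TZVP the order is kept in 139 of these, turned round in none and too close to call in 6; this pair is among those counted.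

If a further pair of this class is in question, carry the gap over from M06-2X/def2-TZVP to ωB97M-V/def2-TZVP unchanged and allow 0.5 kcal/mol, which covers eight cases of ten; a single barrier is another matter: its median move, 0.6 kcal/mol, is at least twice the gap's, 0.3 kcal/mol; what is counted is what the change of level does to a pair's gap, not the error of either level.

Here the gap moves by 0.3 kcal/mol, which is within the allowance of 0.5 kcal/mol; the order of the two holds, with the cyclopropyl member the lower at M06-2X/def2-TZVP as at ωB97M-V/def2-TZVP.

How often such an estimate holds was counted on some computed cases of the class; for further cases it may hold less often.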